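`COC(=O)[c:9]1[n:1][n:7][n:3](-c2ccoc2)[n:2]1`

What can I read off this step before any number comes in?

Start with what sits on the ring, and take it one atom at a time. Carbon C9 carries a methyl ester group through its carbonyl carbon, and nitrogen N3 carries a furan ring through a carbon that is not bonded to the furan oxygen. Neither N1 nor N7 carries a substituent. The step is drawn like this: `COC(=O)[c:9]1[n:1][n:7][n:3](-c2ccoc2)[n:2]1>>COC(=O)[C:9]#[N+:2][N-:3]c1ccoc1.[N:1]#[N:7]`. As drawn, from left to right, this step is a loss of dinitrogen from a 2-substituted tetrazole to a nitrile imine.

On the left stands one molecule, the tetrazole, drawn with no formal charges. Its five-membered ring holds four nitrogens and one carbon: C9 is bonded to N1 and N2, N3 to N7 and N2, and N1 to N7. On the right stand two molecules. One is dinitrogen, in which N1 and N7 are joined by a triple bond. The other is an open chain: the ester group on C9, then a triple bond between C9 and N2, then N3 with its furan ring. That chain has a formal plus charge on N2 and a formal minus charge on N3. No bond on the product side joins atoms that were apart in the ring. Two ring bonds are gone on the product side: C9-N1 and N3-N7.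

Reaction energies are differences between the separate, relaxed molecules of the two sides; one set of geometries, optimised at B3LYP-D3(BJ)/def2-SVP, serves both levels; the energies are electronic, in the gas phase. At B3LYP/def2-SVP this step's reaction energy is 14.1 kcal/mol; at B3LYP-D3(BJ)/def2-SVP it is 17.7 kcal/mol: the reaction energy shifts by +3.6 kcal/mol. Among the 274 steps counted for this class, the shift has a median of +3.6 kcal/mol, eight of ten from +2.9 kcal/mol to +4.3 kcal/mol; this step, one of those counted, lies inside that span. With a further step of this class in hand, add 3.6 kcal/mol to its reaction energy at B3LYP/def2-SVP to estimate the one at B3LYP-D3(BJ)/def2-SVP, give or take 0.7 kcal/mol, as far as that span reaches from the median; what the margin covers is the shift's spread among the counted steps, not the error of either level. On this step 14.1 kcal/mol plus 3.6 kcal/mol gives 17.7 kcal/mol, which is the value computed at B3LYP-D3(BJ)/def2-SVP to the tenth.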